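`[CH4:7].C[C@H](O)/[CH:9]=[NH+:6]\[CH-:8]C`

Next to the reacting atoms of the second molecule stand a methyl group on C8 and, on C9, a carbon that bears a hydroxyl group and a methyl group, while the first molecule is methane, with C7 as its carbon and H7 as one of its four hydrogens: `[CH4:7].C[C@H](O)/[CH:9]=[NH+:6]\[CH-:8]C>>CC(O)[CH2:9][NH:6][CH:8](C)[CH3:7]`. Sorted by what happens to the bonds, this step stands with steps that start from two molecules, from a public data set, recomputed alike, in which likewise a carbon-carbon bond forms, a carbon-hydrogen bond forms, a carbon-hydrogen bond breaks and a carbon-nitrogen double bond becomes a single bond. The class takes in which changing bonds share an atom and leaves out all else in a structure; in size the members go up to 10 non-hydrogen atoms. The partner of methane is an open chain with a central nitrogen, N6, which bears one hydrogen and a formal positive charge. N6 is joined by a double bond to C9 and by a single bond to C8. C8 carries a formal negative charge and one hydrogen, and C9 also carries one hydrogen. The two formal charges stand on neighbouring atoms, and the molecule as a whole is neutral. Between the two partners, C8-C7 forms and C9-H7 forms, while C7-H7 breaks. The product is a neutral secondary amine in which N6 bears one hydrogen and no formal charge, C8 bears two methyl groups and one hydrogen, and C9 is a methylene group between N6 and the hydroxyl-bearing carbon. Electronic energies in the gas phase, barriers from the separated molecules; both levels on geometries from B3LYP-D3(BJ)/def2-SVP. This step's barrier is 36.2 kcal/mol at B3LYP/def2-SVP and 30.7 kcal/mol at B3LYP-D3(BJ)/def2-SVP: it moves by -5.5 kcal/mol. Among the 78 steps of its class computed alike the median move is -5.6 kcal/mol; between -7.5 kcal/mol and -4.2 kcal/mol lie eight of ten: this step lies inside that span. The barrier at B3LYP-D3(BJ)/def2-SVP of a next step computed alike is estimated by its barrier at B3LYP/def2-SVP with the class's median added, give or take 1.9 kcal/mol: in the class itself that held for eight of ten or more of the steps. Taken as it is, this step's barrier at B3LYP/def2-SVP misses the one at B3LYP-D3(BJ)/def2-SVP by 5.5 kcal/mol; the sum with the median, 30.6 kcal/mol, is 0.1 kcal/mol off, within the allowance. This step is itself among the 78 steps counted.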